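The bonds that have to be made and broken are read from the reaction as drawn, `O=C(C(F)(F)F)[C:10]1=[CH:3][C@H:5]2[CH:11]=[CH:6][C@@H:4]1[CH2:8][CH2:2]2>>O=C(C(F)(F)F)[c:10]1[cH:3][cH:5][cH:11][cH:6][cH:4]1.[CH2:8]=[CH2:2]`. The step drawn here, read from left to right, is a retro-Diels-Alder loss of an alkene from a bicyclooctadiene to an arene. C5-C2 and C4-C8 are the two bonds that break, and no bond arises between atoms that are unbonded in the reactant. Every other change lies between atoms already joined. The reactant is a bicyclic cage with C4 and C5 as its bridgehead carbons, each bearing one hydrogen. Three bridges of two carbons each join these bridgeheads: C10 and C3, linked by a double bond; C6 and C11, linked by a second double bond; and the saturated bridge of C8 and C2, two methylene carbons. The one substituent of the cage stands on C10, a ketone carbonyl carbon that carries a trifluoromethyl group, and the carbonyl group is conjugated with the C3-C10 double bond. C3, C6 and C11 each bear one hydrogen. The carbonyl carbon and the trifluoromethyl group have no bond on the list of changes. As C5-C2 and C4-C8 break, C8-C2 rises to a double bond. C5-C3, C5-C11, C10-C4 and C4-C6, single bonds as drawn, gain double-bond character. C3-C10 and C6-C11, double bonds as drawn, drop to ring bonds of the arene. New in the products are a benzene ring of six carbons, with the ketone on C10 and one hydrogen on each of the other five ring atoms, and a molecule of ethene, whose carbons C8 and C2 bear two hydrogens each. Electronic energies in the gas phase, barriers from the reactant at its lowest located minimum; both levels on geometries from B3LYP-D3(BJ)/def2-SVP. From B3LYP-D3(BJ)/def2-SVP to ωB97M-V/def2-TZVP this step's barrier goes from 29.0 kcal/mol to 35.4 kcal/mol: by +6.4 kcal/mol. The class's own record, 78 steps computed alike: a median move of +6.8 kcal/mol, eight of ten from +6.0 kcal/mol to +8.0 kcal/mol: this step lies inside that span. Add the class's median to a barrier at B3LYP-D3(BJ)/def2-SVP: in eight of ten or more of these steps the sum lay within 1.2 kcal/mol of the barrier at ωB97M-V/def2-TZVP; on a next step of the class allow for as much. Held against this step: the sum, 35.8 kcal/mol, lies 0.4 kcal/mol from the barrier at ωB97M-V/def2-TZVP, 35.4 kcal/mol: inside the allowance.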